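What happens to the atoms of these two molecules in this step? Let us read it off the drawing, beginning with the groups at the reacting carbons: `CO/[CH:1]=[CH:4]\[CH:7]=[CH2:5].N#C[C:9]#[C:8]C#N>>CO[C@H:1]1[CH:4]=[CH:7][CH2:5][C:9](C#N)=[C:8]1C#N`. The step drawn here, read from left to right, is a Diels-Alder reaction with an alkyne as the dienophile.

The diene `[CH2:5]=[CH:7]/[CH:4]=[CH:1]\OC` is an open chain of four carbons, C1, C4, C7 and C5, with a methoxy group on C1 and an unsubstituted methylene end at C5. Across the C4-C1 double bond, the methoxy group and C7 are drawn cis. The alkyne `N#C[C:9]#[C:8]C#N` has its triple bond between C9 and C8, and each of these two carbons bears a cyano group, so this molecule reads the same from either end.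

On the right stands one molecule, `CO[C@H:1]1[CH:4]=[CH:7][CH2:5][C:9](C#N)=[C:8]1C#N`, with a six-membered ring that runs C1, C4, C7, C5, C9, C8. Two bonds are new on this side: C5-C9 forms at the methylene end of the diene, and C1-C8 forms at the carbon with the methoxy group. No bond breaks outright. C4-C1 drops to a single bond, and so does C5-C7. C7-C4 rises to a double bond. C9-C8 drops from a triple to a double bond. C1 is drawn as a stereocentre of one configuration.

The class is one in which two molecules become one; for both reaction energies the reactant side's energy is taken off the product side's: a difference between the separate, relaxed molecules of the two sides; a single level serves throughout, B3LYP-D3(BJ)/def2-SVP in the gas phase, for geometries and harmonic frequencies too. This step has an electronic reaction energy of -60.8 kcal/mol; with zero-point energy it stands at -56.5 kcal/mol: a correction of +4.3 kcal/mol. Every vibration keeps some energy even at absolute zero, its zero-point energy; where two molecules join, part of their translation and rotation turns into new vibrations, which add to the product side's zero-point energy. Across all classes, over 22,029 computed steps in which two molecules become one (none larger than 28 non-hydrogen atoms), the corrections have their median at +4.5 kcal/mol; +3.4 kcal/mol to +5.6 kcal/mol holds four in five; so a step of no known class is estimated by its electronic reaction energy plus 4.5 kcal/mol, with 1.1 kcal/mol as the margin. That margin comes from the classes counted, most of them cycloadditions, and holds less often outside them. In this class by itself 121 steps are counted: a median correction of +4.5 kcal/mol, with four in five from +3.7 kcal/mol to +5.2 kcal/mol; this step lies inside that range. With the class known, add 4.5 kcal/mol to a further step's electronic reaction energy to get the one with zero-point energy, with a margin of 0.8 kcal/mol, that range's farthest reach from its median; the two margins come from how far the corrections scatter; the error of the level itself is in neither. On this step, by the count of molecules alone, -60.8 kcal/mol plus 4.5 kcal/mol gives -56.3 kcal/mol, 0.2 kcal/mol from the computed -56.5 kcal/mol: inside the count's margin of 1.1 kcal/mol. Worked with the class's median, -60.8 kcal/mol plus 4.5 kcal/mol comes to -56.3 kcal/mol, 0.2 kcal/mol from the computed -56.5 kcal/mol, inside the class's margin of 0.8 kcal/mol; of the two rules neither lands nearer.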